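Before any number is quoted, what do the drawn structures say? In `CCOC(=O)[C@:7](C)([CH2:9][CH:5]=[CH2:3])[CH:1]=[CH2:6]` the atom C7 is quaternary: it bears the ethyl ester group, a methyl group, the vinyl group that begins at C1, and the allyl group that begins at C9. In the product `CCOC(=O)/[C:7](C)=[CH:1]\[CH2:6][CH2:3][CH:5]=[CH2:9]` the ester and the methyl group still sit on C7. The bond C3-C6 forms and C9-C7 breaks. C5-C9 rises to a double bond, and so does C7-C1. C3-C5 drops to a single bond, and so does C1-C6. At the saddle point the reacting atoms form a ring of six atoms in a chair shape.

How high is the barrier, and what has to be fixed before that question has one answer? A convention has to come ahead of any energy: barriers are counted from the reactant at its lowest located minimum; unless something else is named they are given in electronic energy, in the gas phase, at ωB97M-V/def2-TZVP//B3LYP-D3(BJ)/def2-SVP. Under it the step has a 35.0 kcal/mol barrier in electronic energy above the reactant at its lowest located minimum at ωB97M-V/def2-TZVP//B3LYP-D3(BJ)/def2-SVP in the gas phase.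

What does zero-point energy do to this figure? With it included, the saddle point presents a 34.3 kcal/mol barrier in electronic energy with zero-point energy above the reactant at its lowest located minimum at ωB97M-V/def2-TZVP//B3LYP-D3(BJ)/def2-SVP in the gas phase. And the thermal terms? As for enthalpy, going from electronic energy to enthalpy at B3LYP-D3(BJ)/def2-SVP in the gas phase lowers the barrier, counted from the reactant at its lowest located minimum, by 1.4 kcal/mol. Next comes the free energy, where the computed result is a 35.8 kcal/mol barrier in free energy (harmonic, 1 atm) above the reactant at its lowest located minimum at ωB97M-V/def2-TZVP//B3LYP-D3(BJ)/def2-SVP in the gas phase.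

How are the softest vibrations to be counted? In the treatment after Grimme, the entropy of each vibration is placed between that of a harmonic oscillator and that of a free rotor, nearer the rotor the softer the vibration is, while zero-point energy and enthalpy remain harmonic. Handled in this way, the step shows a 35.3 kcal/mol barrier in free energy (low modes after Grimme, 1 atm) above the reactant at its lowest located minimum at ωB97M-V/def2-TZVP//B3LYP-D3(BJ)/def2-SVP in the gas phase. Does the standard state matter for a step with one reactant and one product? At the other standard state the optimised structures yield a 35.3 kcal/mol barrier in free energy (low modes after Grimme, 1 M) above the reactant at its lowest located minimum at ωB97M-V/def2-TZVP//B3LYP-D3(BJ)/def2-SVP in the gas phase.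

What remains is the level, with the geometries kept as they are. Side by side, the barrier in electronic energy above the reactant at its lowest located minimum in the gas phase, always with the saddle point and the minima on both sides as optimised at B3LYP-D3(BJ)/def2-SVP, comes to 26.8 kcal/mol at B3LYP-D3(BJ)/def2-SVP, 26.3 kcal/mol at B3LYP-D3(BJ)/6-31G(d), 27.2 kcal/mol at B3LYP-D3(BJ)/def2-TZVP, 32.7 kcal/mol at M06-2X/6-311+G(d,p) and 35.0 kcal/mol at ωB97M-V/def2-TZVP. Two of these shifts are worth asking about one at a time. With the other basis sets, set against B3LYP-D3(BJ)/def2-SVP, B3LYP-D3(BJ)/def2-TZVP//B3LYP-D3(BJ)/def2-SVP moves the barrier, counted from the reactant at its lowest located minimum, by 0.4 kcal/mol, which counts as about the same, both in electronic energy in the gas phase. With another functional, set against B3LYP-D3(BJ)/def2-SVP, M06-2X/6-311+G(d,p)//B3LYP-D3(BJ)/def2-SVP raises the barrier, counted from the reactant at its lowest located minimum, by 5.9 kcal/mol, both in electronic energy in the gas phase.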